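`CC(C)O[C:3](=[CH2:6])[CH2:5][N:9]=[N+:2]=[N-:7]`

How high is the barrier for this azide, and how much does that number depend on the level of theory?

Let us begin with the drawing and leave the energies aside for a moment. C3 carries an isopropoxy group through its oxygen, and it stands in the middle of a three-carbon unit. One neighbour, the methylene end C6, is joined to it by a double bond; the other, the methylene C5, is joined to it by a single bond. C5 holds the azide through N9, and the azide chain runs from N9 through N2 to N7.

Here is the step with its reacting atoms labelled: `CC(C)O[C:3](=[CH2:6])[CH2:5][N:9]=[N+:2]=[N-:7]>>CC(C)O[C:3]([CH2:6][N:7]=[N+:2]=[N-:9])=[CH2:5]`. Look at the right-hand side. C6 now carries the azide, through N7, and C5 has become the methylene end of the double bond. So N7-C6 forms and N9-C5 breaks. C5-C3 rises to a double bond, and C3-C6 drops to a single bond. The isopropoxy group stays on C3 throughout.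

The step drawn here, read from left to right, is a [3,3]-sigmatropic shift of an allylic azide (Winstein rearrangement). The molecules on the two sides of this step are the same, though atoms have changed places: the step is degenerate.

Now to your question. A barrier always belongs to some level, so we have to name one. The saddle point and the minima on both sides were optimised at B3LYP-D3(BJ)/def2-SVP, and every other level here is a single point on those geometries. That leaves three things open. How high is the barrier at the level of the geometry? What does each of the other levels give? And in which direction, and by how much, does each one stand apart from the level of the geometry?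

The setting, unless another is named: electronic energy, B3LYP-D3(BJ)/def2-SVP, the gas phase, with a barrier measured from the reactant at its lowest located minimum. The climb from the reactant comes out as a 28.4 kcal/mol barrier above the reactant at its lowest located minimum, in electronic energy at B3LYP-D3(BJ)/def2-SVP in the gas phase.

The single points come next. The first of them brings a 26.3 kcal/mol barrier above the reactant at its lowest located minimum, in electronic energy at B3LYP/6-31G(d)//B3LYP-D3(BJ)/def2-SVP in the gas phase. The next level keeps the basis set of the geometry under another functional, and there the calculation has a 30.8 kcal/mol barrier above the reactant at its lowest located minimum, in electronic energy at PBE0-D3(BJ)/def2-SVP//B3LYP-D3(BJ)/def2-SVP in the gas phase. Two levels then share one functional and differ in basis set, so take them one after the other. The first of this pair carries a 30.7 kcal/mol barrier above the reactant at its lowest located minimum, in electronic energy at M06-2X/6-311+G(d,p)//B3LYP-D3(BJ)/def2-SVP in the gas phase. Its partner carries a 31.2 kcal/mol barrier above the reactant at its lowest located minimum, in electronic energy at M06-2X/def2-TZVP//B3LYP-D3(BJ)/def2-SVP in the gas phase. The last functional on our list comes with a 31.8 kcal/mol barrier above the reactant at its lowest located minimum, in electronic energy at ωB97X-D/def2-TZVP//B3LYP-D3(BJ)/def2-SVP in the gas phase.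

Now the reaction energies. Between the two sides of the step, the calculation has a 0.0 kcal/mol reaction energy between the reactant and the product, each at its lowest located minimum, in electronic energy at B3LYP-D3(BJ)/def2-SVP in the gas phase. The first single point carries a 0.0 kcal/mol reaction energy between the reactant and the product, each at its lowest located minimum, in electronic energy at B3LYP/6-31G(d)//B3LYP-D3(BJ)/def2-SVP in the gas phase. The last one carries a 0.0 kcal/mol reaction energy between the reactant and the product, each at its lowest located minimum, in electronic energy at ωB97X-D/def2-TZVP//B3LYP-D3(BJ)/def2-SVP in the gas phase.

That leaves the third question, which we take in the same order as the barriers. Going from B3LYP-D3(BJ)/def2-SVP to B3LYP/6-31G(d)//B3LYP-D3(BJ)/def2-SVP, in electronic energy in the gas phase, lowers the barrier, counted from the reactant at its lowest located minimum, by 2.1 kcal/mol. With the other functional on the same basis set, going from B3LYP-D3(BJ)/def2-SVP to PBE0-D3(BJ)/def2-SVP//B3LYP-D3(BJ)/def2-SVP, in electronic energy in the gas phase, raises the barrier, counted from the reactant at its lowest located minimum, by 2.4 kcal/mol. For the pair that shares a functional, going from B3LYP-D3(BJ)/def2-SVP to M06-2X/6-311+G(d,p)//B3LYP-D3(BJ)/def2-SVP, in electronic energy in the gas phase, raises the barrier, counted from the reactant at its lowest located minimum, by 2.3 kcal/mol. Its partner stands as follows: going from B3LYP-D3(BJ)/def2-SVP to M06-2X/def2-TZVP//B3LYP-D3(BJ)/def2-SVP, in electronic energy in the gas phase, raises the barrier, counted from the reactant at its lowest located minimum, by 2.8 kcal/mol. Finally, going from B3LYP-D3(BJ)/def2-SVP to ωB97X-D/def2-TZVP//B3LYP-D3(BJ)/def2-SVP, in electronic energy in the gas phase, raises the barrier, counted from the reactant at its lowest located minimum, by 3.4 kcal/mol.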